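On seeing `C[C@H:9]1[CH:2]=[C:4](C2CCC2)[CH2:3][C:5]1=[O:6]>>C/[CH:9]=[CH:2]\[C:4](C1CCC1)=[CH2:3].[C-:5]#[O+:6]`, the forecaster reasoned that the carbonyl carbon C5 would leave the five-membered ring as carbon monoxide. The step drawn here, read from left to right, is a cheletropic loss of carbon monoxide from a cyclic ketone to a diene. What can be read off the drawing before anything is assumed? C5 sits in the ring between C9, which bears the methyl group, and C3, a methylene. C2 and C4 carry the double bond of the ring, and C4 also bears the cyclobutyl group. Two bonds break, C9-C5 and C3-C5. C9-C2 rises to a double bond, C4-C3 rises to a double bond, and C2-C4 drops to a single bond. The bond from C5 to O6, drawn double on the left, is drawn triple on the right.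

That drawing leaves three questions open: how much the step costs, how long the two breaking bonds become, and where the transition state lies along the path.

The forecaster reasoned that two strong carbon-carbon single bonds would be lost, with only the triple bond of carbon monoxide and the conjugation of the diene gained in return. The methyl on C9 and the cyclobutyl group on C4 should stabilise the emerging diene slightly, so the forecaster judged that the barrier should sit a little below that of the bare parent ring. On the lengths, the forecaster expected unequal stretching from the different substitution of the two bonds. C9-C5 on the methyl-bearing carbon should be the longer and more advanced bond, while C3-C5 should lag. Both should be stretched beyond a normal single bond, and the forecaster assumed that neither would be fully severed. The forecaster judged that an uphill step with a concerted motion would leave the transition state central.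

What has to be fixed before any energy can be read? Barriers are counted from the reactant at its lowest located minimum; unless something else is named they are given in electronic energy, in the gas phase, at ωB97M-V/def2-TZVP//B3LYP-D3(BJ)/def2-SVP. How far apart do the two sides of the equation lie? The calculation gives a 27.1 kcal/mol reaction energy in electronic energy between the separate, relaxed molecules of the two sides at ωB97M-V/def2-TZVP//B3LYP-D3(BJ)/def2-SVP in the gas phase.

Does a surrounding continuum alter the climb? Going from the gas phase to the SMD (solvation model based on density) continuum model of toluene at B3LYP-D3(BJ)/def2-SVP, in electronic energy, raises the barrier, counted from the reactant at its lowest located minimum, by 2.5 kcal/mol. And in a second continuum? Going from the gas phase to the SMD (solvation model based on density) continuum model of acetonitrile at B3LYP-D3(BJ)/def2-SVP, in electronic energy, raises the barrier, counted from the reactant at its lowest located minimum, by 3.2 kcal/mol.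

How much does the height depend on the method chosen? With the saddle point and the minima on both sides kept as optimised at B3LYP-D3(BJ)/def2-SVP, the barrier in electronic energy above the reactant at its lowest located minimum in the gas phase comes to 57.3 kcal/mol at B3LYP-D3(BJ)/def2-SVP, 57.1 kcal/mol at B3LYP/6-31G(d), 58.4 kcal/mol at M06-2X/def2-TZVP, 66.5 kcal/mol at ωB97X-D/def2-SVP and 60.7 kcal/mol at ωB97M-V/def2-TZVP. The blind forecast of 48.0 kcal/mol for the barrier in electronic energy above the reactant at its lowest located minimum at ωB97M-V/def2-TZVP//B3LYP-D3(BJ)/def2-SVP in the gas phase lies 12.7 kcal/mol under the calculated value.

A barrier alone says nothing about the shape of the saddle point, so the geometry comes next. Take C9-C5: the optimised structures have a C9-C5 distance of 1.54 Å at the reactant end of the path and a C9-C5 distance of 2.13 Å at the transition state. The forecast of 2.25 Å for C9-C5 is 0.12 Å longer than the calculated value and counts as a hit. The same question goes to C3-C5, where the path has a C3-C5 distance of 1.53 Å at the reactant end of the path and a C3-C5 distance of 2.17 Å at the transition state. The forecast of 2.05 Å for C3-C5 is 0.12 Å shorter than the calculated value and counts as a hit. Set side by side, C3-C5 at the transition state, 2.17 Å, is longer than C9-C5, 2.13 Å.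

Lengths give no direct measure of how much bonding remains, and that needs a definition. By bond order is meant the Wiberg bond order in the IAO basis, by charge the IAO charge, at B3LYP-D3(BJ)/def2-SVP. The two breaking bonds show a C9-C5 bond order of 0.39 at the transition state and a C3-C5 bond order of 0.38. What of the carbon chain that becomes the diene? Its three bonds show a C9-C2 bond order of 1.39, a C4-C3 bond order of 1.40 and a C2-C4 bond order of 1.39. The departing carbonyl group has a C5-O6 bond order of 2.25.

And the carbon that leaves? The calculation has C5 with a charge of 0.39 e at the reactant end of the path and C5 with a charge of 0.19 e at the transition state.

Do the two breaking bonds keep pace with each other? The computed path has a synchronicity of 0.99 at the transition state. C3-C5 and C9-C5 are about equally far along at the transition state. Along the path the bonds change in one stage.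

How far has each of them come? C9-C5 stands at 59% of its change in bond order at the transition state, and C3-C5 stands at 61% of its change in bond order. On average the two breaking bonds stand at 60% of their change in bond order. As for the position along the path, the blind forecast that the transition state would be central does not hold: the transition state is late.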